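`CCC(=O)C[CH2:9][C:1](C)(C)[Se@@:2](C)=[O:8]`

Which bonds have to be made and broken at H9, O8, C9, C1 and Se2 in `CCC(=O)C[CH2:9][C:1](C)(C)[Se@@:2](C)=[O:8]>>CCC(=O)C[CH:9]=[C:1](C)C.C[Se:2][OH:8]`?

The step drawn here, read from left to right, is a selenoxide syn elimination. Start with the bonds. H9-O8 forms, while H9-C9 and C1-Se2 break: one new bond and two lost. H9 passes from C9 to O8, and Se2 leaves C1. C9-C1 rises to a double bond, and Se2-O8 drops to a single bond.

Now the molecules. The reactant is an open chain that holds a ketone: an ethyl group and a methylene group flank the carbonyl carbon, and that methylene group is joined to C9. C9 carries H9 and a second hydrogen. C1, its neighbour, carries two methyl groups and Se2. Se2 carries a methyl group and a double bond to O8, and the drawing gives this selenium a defined configuration. One product is an unsaturated ketone, in which C9, bearing one hydrogen, is doubly bonded to C1, and C1 bears two methyl groups. The other product holds Se2 between a methyl group and O8, and O8 bears the former H9.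

Each barrier stands above the reactant at its lowest located minimum; one level serves throughout, B3LYP-D3(BJ)/def2-SVP, and the energies are electronic; no structure was relaxed in a solvent model: each such model acts on the gas-phase geometries as they are. This step has a barrier of 18.6 kcal/mol in the gas phase and one of 18.9 kcal/mol in a conductor-like polarizable continuum model of acetonitrile, and the shift is +0.3 kcal/mol. Among the steps counted for the class, 134 in all, the same change of medium shifts the barrier by +2.1 kcal/mol in the median, and by +0.8 kcal/mol to +3.0 kcal/mol in eight of ten; this step is one of the counted; it lies below that span. As for a further step of this class, the barrier in the gas phase plus 2.1 kcal/mol serves as the estimate of the one in the conductor-like model of acetonitrile; the margin that goes with the estimate is 1.3 kcal/mol, the farthest that the span runs from its median; the margin is on the shift alone, not on how true the continuum model is; the margin of this class is larger than half of its median shift (1.3 kcal/mol against 2.1 kcal/mol): in eight of ten counted steps the barrier shifts the same way, by +0.8 kcal/mol at one end and +3.0 kcal/mol at the other. With this step's own numbers the rule reads 18.6 kcal/mol plus 2.1 kcal/mol, or 20.7 kcal/mol; the barrier computed in the conductor-like model of acetonitrile is 18.9 kcal/mol; the gap, 1.8 kcal/mol, lies outside the margin; had nothing been added, only 0.3 kcal/mol would lie between the two: this step is served better without the rule.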